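Student: How high is the barrier for closing this small chain into a ring, and how close could somebody get who only looked at the drawings?

A fair question, and it is best answered by being clear about what the forecaster had to work with. It saw the open chain `C/[N:7]=[CH:3]/[C:4](C)=[O:8]` and the closed product `C[n:7]1[o:8][c:4](C)[cH:3]1`, the list of bonds that change, and the method that was to be applied. It saw no energy, no distance and no bond order from the calculation.

Read the drawings yourself for a moment. In the reactant, N7 is doubly bonded to C3, C3 is singly bonded to C4, and C4 is doubly bonded to O8. N7 carries a methyl group, and so does C4. In the product N7 and O8 are joined, so the four atoms now make a ring. N7-O8 forms. C3-N7 drops to a single bond, C4-O8 drops to a single bond, and C4-C3 rises to a double bond. Nothing breaks.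

From this the forecaster reasoned toward three things. It reasoned that the ring would be costly to make and that the new bond between nitrogen and oxygen would be a weak one, joining two atoms whose lone pairs should repel each other. The forecaster argued that the reactant would give up a strong carbonyl double bond and its conjugation with the imine. In the forecaster's view the two methyl groups would offer no help to the forming bond. The forecaster concluded that the closure should cost energy overall and that the barrier should be very high. For a closure of that kind it expected a transition state that looks like the product, and it expected the two chain ends to have come close together before the saddle point is reached.

Now to the computed path. The path runs in one stage, and the saddle point, where the reacting atoms form a ring of four, has a single imaginary frequency of 763i cm-1. The geometry comes next. The optimised structure shows an N7-O8 distance of 1.87 Å at the transition state, to be set beside an N7-O8 distance of 1.47 Å at the product end of the path. On that distance, the blind forecast of 1.85 Å for N7-O8 at the transition state came out 0.02 Å too short, which counts as a hit.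

How far has the bonding come along at that point? A note on the terms is needed here: the bond orders are of Wiberg's kind, in the IAO basis and the charges are IAO charges, at B3LYP-D3(BJ)/def2-SVP. The new bond has an N7-O8 bond order of 0.63 at the transition state, and N7-O8 stands at 64% of its change in bond order. Around the ring the saddle point has a C3-N7 bond order of 1.27, a C4-C3 bond order of 1.50 and a C4-O8 bond order of 1.29. The blind forecast that the transition state would be late holds: the saddle point is late.

That leaves the energies, and a word on how they are counted: barriers are counted from the minimum at the reactant end of the path; unless something else is named they are given in electronic energy, in the gas phase, at M06-2X/def2-TZVP//B3LYP-D3(BJ)/def2-SVP. Across the whole step the calculation finds a reaction energy of 51.9 kcal/mol in electronic energy between the minima at the two ends of the path at M06-2X/def2-TZVP//B3LYP-D3(BJ)/def2-SVP in the gas phase. The climb to the saddle point comes out as a barrier in electronic energy above the minimum at the reactant end of the path at M06-2X/def2-TZVP//B3LYP-D3(BJ)/def2-SVP in the gas phase that comes to 77.0 kcal/mol. As for the height, the blind forecast of 45.0 kcal/mol for the barrier in electronic energy above the minimum at the reactant end of the path at M06-2X/def2-TZVP//B3LYP-D3(BJ)/def2-SVP in the gas phase came out 32.0 kcal/mol too low.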